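Start with what stands on the reacting atoms in `C=[C:6]([CH:9]=O)[C:2](C)=[C:8](C)C>>C=[C:6]=[C:2](C)[C:8](C)(C)[CH:9]=O`. On the left, C6 carries a methylene end and the formyl carbon C9; its neighbour C2 carries a methyl group and is double-bonded to C8, and C8 bears two methyl groups. On the right, the formyl carbon stands on C8. What has to change? C8-C9 forms and C6-C9 breaks in the same step, while C2-C8 drops to a single bond and C2-C6 rises to a double bond, and C6 ends up between two double bonds. At the saddle point the reacting atoms C6, C2, C8 and C9 form a ring of four atoms. The saddle point and the minima on both sides were optimised at B3LYP-D3(BJ)/def2-SVP in gas phase; every other level here is a single point on those geometries.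

A sceptic has two things to ask. How high is this saddle point above the reactant end of the path? And how far does that number differ from level to level? Unless something else is named, an energy here is an electronic energy at B3LYP-D3(BJ)/def2-SVP in the gas phase, and a barrier is counted from the minimum at the reactant end of the path.

What does the optimisation itself give? It yields a 63.9 kcal/mol barrier in electronic energy above the minimum at the reactant end of the path at B3LYP-D3(BJ)/def2-SVP in the gas phase. What remains with the dispersion term taken off? The single point there returns a 63.8 kcal/mol barrier in electronic energy above the minimum at the reactant end of the path at B3LYP/def2-SVP//B3LYP-D3(BJ)/def2-SVP in the gas phase. Next, a different functional on a different basis set. Its single point brings a 61.5 kcal/mol barrier in electronic energy above the minimum at the reactant end of the path at M06-2X/def2-TZVP//B3LYP-D3(BJ)/def2-SVP in the gas phase. One more functional on that basis set remains to be asked about. Its single point gives a 63.1 kcal/mol barrier in electronic energy above the minimum at the reactant end of the path at ωB97M-V/def2-TZVP//B3LYP-D3(BJ)/def2-SVP in the gas phase.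

Now the other end of the path: what separates the two minima? The optimisation itself has a 13.7 kcal/mol reaction energy in electronic energy between the minima at the two ends of the path at B3LYP-D3(BJ)/def2-SVP in the gas phase. With the dispersion term taken off, those same geometries have a 14.0 kcal/mol reaction energy in electronic energy between the minima at the two ends of the path at B3LYP/def2-SVP//B3LYP-D3(BJ)/def2-SVP in the gas phase. The next single point brings a 10.9 kcal/mol reaction energy in electronic energy between the minima at the two ends of the path at M06-2X/def2-TZVP//B3LYP-D3(BJ)/def2-SVP in the gas phase. The last one gives an 11.5 kcal/mol reaction energy in electronic energy between the minima at the two ends of the path at ωB97M-V/def2-TZVP//B3LYP-D3(BJ)/def2-SVP in the gas phase.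

How big is each shift of the barrier against the level of the geometry? Take the dispersion term alone: at B3LYP-D3(BJ)/def2-SVP, in electronic energy, the D3(BJ) dispersion term moves the barrier, counted from the minimum at the reactant end of the path, by 0.1 kcal/mol, which counts as about the same. For the next single point, going from B3LYP-D3(BJ)/def2-SVP to M06-2X/def2-TZVP//B3LYP-D3(BJ)/def2-SVP, in electronic energy in the gas phase, lowers the barrier, counted from the minimum at the reactant end of the path, by 2.4 kcal/mol. And for the last single point, going from B3LYP-D3(BJ)/def2-SVP to ωB97M-V/def2-TZVP//B3LYP-D3(BJ)/def2-SVP, in electronic energy in the gas phase, moves the barrier, counted from the minimum at the reactant end of the path, by 0.8 kcal/mol, which counts as about the same.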